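`CC(C)/[CH:2]=[S+:5]/[O-:9].O=[N+]([O-])c1cccc([C:1]#[CH:6])c1`

Two bonds form in this reaction, C2-C6 and O9-C1, and each joins one molecule to the other. In the same step C2-S5 drops to a single bond and C6-C1 drops from a triple to a double bond, while S5 and O9 remain joined, drawn with a single bond on either side. With labels on the reacting atoms, the overall change is `CC(C)/[CH:2]=[S+:5]/[O-:9].O=[N+]([O-])c1cccc([C:1]#[CH:6])c1>>CC(C)[C@H:2]1[S:5][O:9][C:1](c2cccc([N+](=O)[O-])c2)=[CH:6]1`.

The sulfur-bearing molecule is `CC(C)/[CH:2]=[S+:5]/[O-:9]`. Its carbon, C2, bears one hydrogen and an isopropyl group and is doubly bonded to S5. S5 carries a formal positive charge and bears O9, which carries a formal negative charge. The atoms C2, S5 and O9 thus form a three-atom chain, and its two ends are the atoms that take up the new bonds. As drawn, the isopropyl group stands trans to O9 across the carbon-sulfur double bond.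

The partner is `O=[N+]([O-])c1cccc([C:1]#[CH:6])c1`, a terminal alkyne. C6 is its terminal carbon and bears one hydrogen. C1 is the substituted carbon and bears a phenyl ring, which carries a nitro group meta to the alkyne. The nitro group takes part in none of the bond changes.

The product is `CC(C)[C@H:2]1[S:5][O:9][C:1](c2cccc([N+](=O)[O-])c2)=[CH:6]1`, which contains a five-membered ring. Going round this ring, the atoms run C2, S5, O9, C1 and C6, and the one double bond of the ring lies between C1 and C6. The formal charges on S5 and O9 are gone, and the nitro group keeps its own as drawn. The isopropyl group ends up on C2, which also keeps its hydrogen and is a stereocentre in the product, drawn as a single enantiomer. The nitrophenyl ring stays on C1, next to O9, and the alkyne's hydrogen stays on C6, the ring carbon between the two substituted carbons.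

For this reaction's class there is a card, counted over 44 reactions that we computed ourselves; as drawn, each is a 1,3-dipolar cycloaddition of a sulfine (a thiocarbonyl oxide) to an alkyne, and each has a path that joins its two ends; all of them are computed here along the path that bonds the substituted carbon of the alkyne to the oxygen end of the dipole, and vary in the group trans to the oxygen on the thiocarbonyl S-oxide's hydrogen-bearing carbon and in the group on the triple bond; the same holds of this reaction, which is not one of them. A barrier counts from the separated molecules; all energies are electronic, at ωB97M-V/def2-TZVP//B3LYP-D3(BJ)/def2-SVP in the gas phase. Eight of ten barriers of the card lie between 15.9 kcal/mol and 20.4 kcal/mol; the median, 17.9 kcal/mol, is the estimate for this reaction. As an estimate for a member left out, the median of the others has a mean absolute error of 1.3 kcal/mol; for 75% of the members it lies within two kcal/mol. This reaction's barrier from the calculation itself is 20.3 kcal/mol. Against the card's middle eight tenths this barrier lies at the span's upper edge. The estimate is 2.4 kcal/mol too low; this miss is larger than the card's mean error, 1.3 kcal/mol. At the saddle point, for C2-C6 the card's middle eight tenths run from 2.06 Å to 2.24 Å; the median of all, 2.10 Å, is the estimate; the calculated length, 2.07 Å, lies 0.03 Å from it; for O9-C1 the card's middle eight tenths run from 2.13 Å to 2.42 Å; the median of all, 2.36 Å, is the estimate; the calculated length, 2.48 Å, lies 0.12 Å from it. O9-C1 is the longer of the two forming bonds in the card's estimate and in the calculation alike. As judged by how far its bonds have changed, the saddle point is early.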